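`C/[N+:6]([O-:8])=[CH:3]/C#N.FC(F)(F)[C:7]#[N:4]`

What happens to each atom when this nitrone meets this nitrile?

Start with the drawing, which puts a cyano group and a hydrogen on C3, a methyl group on N6 and a trifluoromethyl group on C7: `C/[N+:6]([O-:8])=[CH:3]/C#N.FC(F)(F)[C:7]#[N:4]>>C[N:6]1[O:8][C:7](C(F)(F)F)=[N:4][C@H:3]1C#N`.

The step drawn here, read from left to right, is a 1,3-dipolar cycloaddition of a nitrone to a nitrile.

On the left stand two molecules. One is the nitrone, in which N6 carries a formal positive charge, is double-bonded to C3 and is single-bonded to O8, and O8 carries a formal negative charge. The other is the nitrile, with a triple bond between C7 and N4. On the right stands one molecule, a five-membered ring that runs N6, O8, C7, N4, C3 and back to N6. Two bonds are new: C3-N4 forms between the nitrone's carbon and the nitrile's nitrogen, and O8-C7 forms between the nitrone's oxygen and the nitrile's carbon. No bond is gone outright. C3-N6 drops to a single bond, and N4-C7 is drawn double on the right, where it stood triple on the left. N6 and O8 carry no formal charge in the ring. C3 now has four different partners, and the product is drawn with one configuration at that centre.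

Both levels are run on one set of geometries, from B3LYP-D3(BJ)/def2-SVP; the comparison is of electronic energies in the gas phase; by reaction energy is meant the difference between the separate, relaxed molecules of the two sides.

This step's reaction energy is -19.8 kcal/mol at B3LYP/def2-SVP and -24.6 kcal/mol at B3LYP-D3(BJ)/def2-SVP, a shift of -4.8 kcal/mol.

In this class, with 67 steps counted, the same change of level shifts the reaction energy by -5.8 kcal/mol in the median, by -6.9 kcal/mol to -4.8 kcal/mol in eight of ten; this step is among those counted and lies at the upper end of that span.

With a further step of this class in hand, the class's rule gives that step's reaction energy at B3LYP-D3(BJ)/def2-SVP as the one at B3LYP/def2-SVP less 5.8 kcal/mol, with a margin of 1.1 kcal/mol, that span's farthest reach from its median; such a margin covers the move from one level to the other and says nothing of the error left at the second.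

On this step: -19.8 kcal/mol less 5.8 kcal/mol gives -25.6 kcal/mol; at B3LYP-D3(BJ)/def2-SVP the calculation gives -24.6 kcal/mol; the difference, 1.0 kcal/mol, is inside the margin.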